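Begin with the bonds, labelled on the atoms in `COC(=O)c1ccc([C:2]#[C:1][CH2:5][O:9][S@@:8](C)=O)cc1>>COC(=O)c1ccc([C:2](=[C:1]=[CH2:5])[S@:8](C)(=O)=[O:9])cc1`. C2-S8 forms. C5-O9 breaks. As drawn, from left to right, this step is a [2,3] rearrangement of a propargyl sulfinate to an allenyl sulfone. S8 keeps O9 throughout and picks up C2, the alkyne carbon that carries the aromatic ring with the ester group, while C5, the methylene end, is cut loose from O9. As drawn, C1-C5 rises to a double bond, O9-S8 rises to a double bond, and the triple bond C2-C1 appears as a double bond in the product. So the product has an allene running through C2, C1 and C5, and its sulfur carries a methyl group and two oxygens. At the transition state the reacting atoms form a ring of five atoms: S8, O9, C5, C1 and C2.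

How high does that saddle point lie? And when a chemist quotes the barrier of this one saddle point, which number is meant: a bare electronic energy, a free energy, or a figure from another level?

Unless something else is named, an energy here is an electronic energy at ωB97M-V/def2-TZVP on geometries from B3LYP-D3(BJ)/def2-SVP in the gas phase, and a barrier is counted from the reactant at its lowest located minimum. For the bare electronic energy, the calculation finds a barrier of 27.7 kcal/mol in electronic energy above the reactant at its lowest located minimum at ωB97M-V/def2-TZVP//B3LYP-D3(BJ)/def2-SVP in the gas phase.

Zero-point energy is the vibrational energy a molecule still holds in its lowest state. Counting that term, the step carries a barrier of 27.1 kcal/mol in electronic energy with zero-point energy above the reactant at its lowest located minimum at ωB97M-V/def2-TZVP//B3LYP-D3(BJ)/def2-SVP in the gas phase. Enthalpy brings a barrier of 26.4 kcal/mol in enthalpy above the reactant at its lowest located minimum at ωB97M-V/def2-TZVP//B3LYP-D3(BJ)/def2-SVP in the gas phase. Free energy comes next, starting with a barrier of 30.0 kcal/mol in free energy (harmonic, 1 atm) above the reactant at its lowest located minimum at ωB97M-V/def2-TZVP//B3LYP-D3(BJ)/def2-SVP in the gas phase. Changing the standard state gives a barrier of 30.0 kcal/mol in free energy (harmonic, 1 M) above the reactant at its lowest located minimum at ωB97M-V/def2-TZVP//B3LYP-D3(BJ)/def2-SVP in the gas phase. A different treatment of the vibrations leaves the step with a barrier of 28.5 kcal/mol in free energy (low modes after Grimme, 1 atm) above the reactant at its lowest located minimum at ωB97M-V/def2-TZVP//B3LYP-D3(BJ)/def2-SVP in the gas phase. That treatment at the other standard state comes to a barrier of 28.5 kcal/mol in free energy (low modes after Grimme, 1 M) above the reactant at its lowest located minimum at ωB97M-V/def2-TZVP//B3LYP-D3(BJ)/def2-SVP in the gas phase.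

Now for the method behind the energy. Keeping the structures of the saddle point and of the minima on both sides as B3LYP-D3(BJ)/def2-SVP gave them, the barrier in electronic energy above the reactant at its lowest located minimum in the gas phase is 33.5 kcal/mol at B3LYP-D3(BJ)/def2-SVP, 31.1 kcal/mol at B3LYP-D3(BJ)/6-31G(d), 31.5 kcal/mol at M06-2X/def2-TZVP, 34.2 kcal/mol at ωB97X-D/def2-SVP and 27.7 kcal/mol at ωB97M-V/def2-TZVP. Each swap can also be set against the method that supplied the geometries. One keeps the functional and changes the basis set: going from B3LYP-D3(BJ)/def2-SVP to B3LYP-D3(BJ)/6-31G(d)//B3LYP-D3(BJ)/def2-SVP, in electronic energy in the gas phase, lowers the barrier, counted from the reactant at its lowest located minimum, by 2.4 kcal/mol. Another changes both: going from B3LYP-D3(BJ)/def2-SVP to M06-2X/def2-TZVP//B3LYP-D3(BJ)/def2-SVP, in electronic energy in the gas phase, lowers the barrier, counted from the reactant at its lowest located minimum, by 2.0 kcal/mol. A third changes the functional alone: going from B3LYP-D3(BJ)/def2-SVP to ωB97X-D/def2-SVP//B3LYP-D3(BJ)/def2-SVP, in electronic energy in the gas phase, moves the barrier, counted from the reactant at its lowest located minimum, by 0.7 kcal/mol, which counts as about the same.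

Where does the step lead? The step shows a 0.9 kcal/mol reaction energy in electronic energy between the minima at the two ends of the path at B3LYP-D3(BJ)/def2-SVP in the gas phase. It has a -11.2 kcal/mol reaction energy in electronic energy between the minima at the two ends of the path at ωB97M-V/def2-TZVP//B3LYP-D3(BJ)/def2-SVP in the gas phase.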